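The methoxymethyl member: `COCC[S@H+:9][Si-:5](C)C>>COCC[S:9][SiH:5](C)C`. The 2-methoxyphenyl member: `COc1ccccc1C[S@@H+:9][Si-:5](C)C>>COc1ccccc1C[S:9][SiH:5](C)C`. The pair shown is made of two reactions of a single class: each time, from left to right as drawn, a shift of a hydrogen from sulfur to silicon in the Lewis adduct of a silylene with a single thiol molecule, the second half of the insertion into the S-H bond, computed in the gas phase.

Both reactions are built on the same core. On the left-hand side of each stands a sulfur, S9, with a formal plus charge; it is bonded to H9, to a methylene carbon and to a silicon, Si5, which has a formal minus charge and two methyl groups. The right-hand side of each is a neutral molecule with no formal charges. It has a new bond, Si5-H9, and the S9-H9 bond is lost.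

One group differs between the two reactions, and it is attached to that methylene carbon. In the methoxymethyl member it is a second methylene carbon carrying a methoxy group through its oxygen, which makes an open chain. In the 2-methoxyphenyl member it is a six-membered benzene ring, joined to the methylene carbon, with a methoxy group on the ring carbon next to the point of attachment. In both members the changed group stands further off from the reacting atoms: the methylene carbon lies between it and S9, on the left-hand side and on the right-hand side alike.

Lower means more negative or less positive, and a lower member is named only where the two differ by more than 1.0 kcal/mol; reactants and products keep their gas-phase structures, and the solvent model is applied to these in a single-point calculation; only the medium changes; the reaction energies stay electronic and at B3LYP-D3(BJ)/def2-SVP; either member's reaction energy is a difference between the reactant and the product, each at its lowest located minimum: right-hand side less left-hand side. In the gas phase the reaction energy of the methoxymethyl member is -50.3 kcal/mol and that of the 2-methoxyphenyl member -52.3 kcal/mol; the difference comes to 2.0 kcal/mol, and the lower value belongs to the 2-methoxyphenyl member. The reaction energies in a conductor-like polarizable continuum model of acetonitrile are -47.4 kcal/mol (the methoxymethyl member) and -49.9 kcal/mol (the 2-methoxyphenyl member); the 2-methoxyphenyl member's reaction energy is the lower of the two, by 2.5 kcal/mol. The difference, the 2-methoxyphenyl member's reaction energy less the methoxymethyl member's, is what a formal exchange would cost or give: the 2-methoxyphenyl member's reaction forwards together with the methoxymethyl member's backwards. As the medium changes, the methoxymethyl member's reaction energy shifts by +2.9 kcal/mol, the 2-methoxyphenyl member's by +2.4 kcal/mol; with its sign, the difference is -2.0 kcal/mol before and -2.5 kcal/mol after the change, 0.5 kcal/mol apart. For 123 counted pairs from 117 reactions of the class, by size, reaction energies shift by 4.3 kcal/mol in the median and differences change by 0.5 kcal/mol; eight in ten differences change by no more than 0.9 kcal/mol; for the 60 pairs that can be ranked in the gas phase, the ranking in the conductor-like model of acetonitrile is the same in 38, reversed in none and too close to call in 22; this pair is one of the pairs counted for the class. Looking ahead to the next pair of this class, estimate the difference in the conductor-like model of acetonitrile by the one in the gas phase; eight times out of ten the two lie within 0.9 kcal/mol; the ranking is kept in 38 of 60 ranked pairs; for a single reaction energy the median shift is 4.3 kcal/mol: at least twice a difference's 0.5 kcal/mol; the 0.9 kcal/mol reflects how the differences scatter, not how accurate the continuum model is. Carried over unchanged, this pair's difference would be off by 0.5 kcal/mol, within the 0.9 kcal/mol allowed; in the gas phase as in the conductor-like model of acetonitrile, the lower reaction energy belongs to the 2-methoxyphenyl member.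

How often such an estimate holds was counted on some computed cases of the class; for further cases it may hold less often.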